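How high is the barrier of the step `C=CC[N+:6](=[CH2:1])[O-:7].CN(C)[C:8]#[C:9]C>>C=CC[N:6]1[CH2:1][C:9](C)=[C:8](N(C)C)[O:7]1`, and which of the several numbers that one saddle point allows is meant by that barrier?

In `C=CC[N+:6](=[CH2:1])[O-:7]`, N6 carries a formal positive charge and three groups: the allyl group, the methylene end C1 and O7, which carries a formal negative charge. C1 has no substituent beyond its two hydrogens. In `C[C:9]#[C:8]N(C)C`, C8 carries the dimethylamino group, C9 carries a methyl group, and a triple bond joins the two carbons.

As drawn, from left to right, this step is a 1,3-dipolar cycloaddition of a nitrone to an alkyne.

Two bonds form, C1-C9 and O7-C8, so a ring of five atoms closes. C1-N6 drops to a single bond, and C9-C8 drops to a double bond.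

The forecaster reasoned that the unsubstituted C1 would be eager to bond. It reasoned that the dimethylamino group would strongly polarize the triple bond, with C9 as the nucleophilic end. The forecaster judged this pairing well matched and expected a low barrier.

For the numbers, what follows is electronic energy at ωB97M-V/def2-TZVP on geometries from B3LYP-D3(BJ)/def2-SVP in the gas phase, with each barrier counted from the complex of the two partners, wherever nothing else is named. The calculation places the saddle point at a barrier that comes to 18.2 kcal/mol above the complex of the two partners, in electronic energy at ωB97M-V/def2-TZVP//B3LYP-D3(BJ)/def2-SVP in the gas phase. The blind forecast of 11.0 kcal/mol for the barrier in electronic energy above the complex of the two partners at ωB97M-V/def2-TZVP//B3LYP-D3(BJ)/def2-SVP in the gas phase turned out 7.2 kcal/mol too low.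

Zero-point vibration comes in next, and the saddle point then shows a barrier that comes to 18.3 kcal/mol above the complex of the two partners, in electronic energy with zero-point energy at ωB97M-V/def2-TZVP//B3LYP-D3(BJ)/def2-SVP in the gas phase. The barrier, counted from the complex of the two partners, moves by 0.1 kcal/mol when electronic energy with zero-point energy takes the place of electronic energy at B3LYP-D3(BJ)/def2-SVP in the gas phase: the two values count as about the same. The thermal terms lead on to a barrier that comes to 17.3 kcal/mol above the complex of the two partners, in enthalpy at ωB97M-V/def2-TZVP//B3LYP-D3(BJ)/def2-SVP in the gas phase. The barrier, counted from the complex of the two partners, moves by 0.9 kcal/mol when enthalpy takes the place of electronic energy at B3LYP-D3(BJ)/def2-SVP in the gas phase: the two values count as about the same.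

The entropy term then enters, which brings a barrier that comes to 20.3 kcal/mol above the complex of the two partners, in free energy (harmonic, 1 atm) at ωB97M-V/def2-TZVP//B3LYP-D3(BJ)/def2-SVP in the gas phase. The barrier, counted from the complex of the two partners, rises by 2.1 kcal/mol when free energy (harmonic, 1 atm) takes the place of electronic energy at B3LYP-D3(BJ)/def2-SVP in the gas phase. The molar standard state gives a barrier that comes to 20.3 kcal/mol above the complex of the two partners, in free energy (harmonic, 1 M) at ωB97M-V/def2-TZVP//B3LYP-D3(BJ)/def2-SVP in the gas phase.

The treatment of low modes after Grimme gives each vibration an entropy between that of a harmonic oscillator and that of a free rotor, the closer to the rotor the softer the vibration, while zero-point energy and enthalpy stay harmonic. On this treatment the saddle point stands at a barrier that comes to 19.5 kcal/mol above the complex of the two partners, in free energy (low modes after Grimme, 1 atm) at ωB97M-V/def2-TZVP//B3LYP-D3(BJ)/def2-SVP in the gas phase. The barrier, counted from the complex of the two partners, rises by 1.3 kcal/mol when free energy (low modes after Grimme, 1 atm) takes the place of electronic energy at B3LYP-D3(BJ)/def2-SVP in the gas phase. With the molar standard state, the same treatment gives a barrier that comes to 19.5 kcal/mol above the complex of the two partners, in free energy (low modes after Grimme, 1 M) at ωB97M-V/def2-TZVP//B3LYP-D3(BJ)/def2-SVP in the gas phase.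

The remaining question is the level of theory. Here one set of structures, the saddle point and the minima on both sides as optimised at B3LYP-D3(BJ)/def2-SVP, gives a barrier in electronic energy above the complex of the two partners in the gas phase of 15.9 kcal/mol at B3LYP-D3(BJ)/def2-SVP, 18.6 kcal/mol at ωB97X-D/6-311+G(d,p), 18.7 kcal/mol at ωB97X-D/def2-SVP and 18.2 kcal/mol at ωB97M-V/def2-TZVP. As for the shifts, going from B3LYP-D3(BJ)/def2-SVP to ωB97X-D/def2-SVP//B3LYP-D3(BJ)/def2-SVP, in electronic energy in the gas phase, raises the barrier, counted from the complex of the two partners, by 2.8 kcal/mol. Likewise, going from B3LYP-D3(BJ)/def2-SVP to ωB97X-D/6-311+G(d,p)//B3LYP-D3(BJ)/def2-SVP, in electronic energy in the gas phase, raises the barrier, counted from the complex of the two partners, by 2.7 kcal/mol.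

The forecaster also turned to where the step leads. It reasoned that trading a triple bond for a double bond and two new sigma bonds would release a great deal of energy. The forecaster thought the loss of the charge separation in the nitrone would release still more.

The step leads to `C=CCN1CC(C)=C(N(C)C)O1`. The path closes with a -42.5 kcal/mol reaction energy between the minima at the two ends of the path, in electronic energy at B3LYP-D3(BJ)/def2-SVP in the gas phase. The step ends with a -47.7 kcal/mol reaction energy between the minima at the two ends of the path, in electronic energy at ωB97M-V/def2-TZVP//B3LYP-D3(BJ)/def2-SVP in the gas phase. The blind forecast of -44.0 kcal/mol for the reaction energy in electronic energy between the minima at the two ends of the path at ωB97M-V/def2-TZVP//B3LYP-D3(BJ)/def2-SVP in the gas phase turned out 3.7 kcal/mol too high.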